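The first thought on seeing `O=[C:1]1[CH:5]=[C:7](C2CC2)[C@@H:3]1F>>O=[C:1]=[CH:5]/[C:7](C1CC1)=[CH:3]\F` goes to the four-membered ring. As drawn, from left to right, this step is an electrocyclic ring opening of a cyclobutenone to a vinylketene. In the reactant the ring holds C1, the carbonyl carbon, C3, which bears the fluorine, and C5 and C7, joined by the ring double bond, with the cyclopropyl group on C7. The drawn product tells which bonds change: C1-C3 breaks, C1-C5 rises to a double bond, C7-C3 rises to a double bond, and C5-C7 drops to a single bond. In the open product C1 is the ketene carbon bound to the oxygen, and C3 carries the fluorine at the end of the chain.

The forecaster reasoned that the fluorine on C3 would rotate inward, toward the ketene chain. It reasoned that this inward motion would push the fluorine lone pairs toward the developing terminal pi orbital. That motion should be electronically disfavored and should raise the barrier relative to a parent cyclobutenone. The forecaster judged that the cyclopropyl group would stabilize the closed enone slightly and would add a little to the barrier. The forecaster thought that the carbonyl would lower the barrier relative to a plain cyclobutene because the forming ketene would be cumulated. The forecaster concluded that the barrier would stand somewhat above that of the parent cyclobutenone. The forecaster expected C1-C3 to stretch well beyond a single bond and to stay short of full separation at the transition state. The transition state should stand essentially midway between the two ends of the step.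

In what comes next, barriers are counted from the reactant at its lowest located minimum; unless something else is named they are given in electronic energy, in the gas phase, at PBE0-D3(BJ)/def2-TZVP//B3LYP-D3(BJ)/def2-SVP. The calculation gives the ring opening a barrier in electronic energy above the reactant at its lowest located minimum at PBE0-D3(BJ)/def2-TZVP//B3LYP-D3(BJ)/def2-SVP in the gas phase that comes to 36.1 kcal/mol. The blind forecast of 34.0 kcal/mol for the barrier in electronic energy above the reactant at its lowest located minimum at PBE0-D3(BJ)/def2-TZVP//B3LYP-D3(BJ)/def2-SVP in the gas phase came out 2.1 kcal/mol too low. For the overall change the calculation reports a 0.3 kcal/mol reaction energy in electronic energy between the separate, relaxed molecules of the two sides at PBE0-D3(BJ)/def2-TZVP//B3LYP-D3(BJ)/def2-SVP in the gas phase. The saddle point has a single imaginary frequency of 629i cm-1, and the path has a single stage. The computed path of the breaking bond has C1-C3 measuring 1.57 Å at the reactant end of the path and C1-C3 measuring 2.10 Å at the transition state. The forecast of 2.12 Å for C1-C3 came out 0.02 Å too long, which counts as a hit.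

The charges are IAO charges and the bond orders are of Wiberg's kind, in the IAO basis, at B3LYP-D3(BJ)/def2-SVP. The carbonyl carbon carries 0.35 e on C1 at the reactant end of the path and 0.40 e on C1 at the transition state. The fluorine-bearing carbon carries 0.13 e on C3 at the reactant end of the path and 0.05 e on C3 at the transition state. The breaking bond retains a C1-C3 bond order of 0.41, and C1-C3 has covered 58% of the way to its product bond order. The other three bonds show a C1-C5 bond order of 1.36, a C7-C3 bond order of 1.29 and a C5-C7 bond order of 1.33. The blind forecast that the transition state would be central holds: the saddle point is central.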